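`CCc1cc[c:8]([O:6]/[C:9](C(F)(F)F)=[N:2]/C)cc1`

The bond to be made is C8-N2. The bond to be broken is C8-O6. Both stand in `CCc1cc[c:8]([O:6]/[C:9](C(F)(F)F)=[N:2]/C)cc1>>CCc1cc[c:8]([N:2](C)[C:9](C(F)(F)F)=[O:6])cc1`. As drawn, from left to right, this step is a Chapman rearrangement. The reactant is an imidate on a six-membered benzene ring. An ethyl group stands on the ring carbon para to C8, and C8 itself holds O6. O6 is joined to C9, which carries a trifluoromethyl group and a double bond to N2. N2 has a methyl group as its other partner. The reactant therefore holds a chain of C8, O6, C9 and N2, with C8 and N2 at its two ends and no bond between them. A single molecule goes in and a single molecule comes out, and no second reagent is drawn. The product is an amide and an isomer of the reactant, and neither structure carries a formal charge. In the step, C8-N2 forms, joining the two ends of the chain, and C8-O6 breaks. O6-C9 rises to a double bond, and C9-N2 drops to a single bond. O6 ends up as a carbonyl oxygen with C9 as its one partner. N2 ends up bonded to three carbons: C8, C9 and the methyl carbon. No structure was relaxed in a solvent model: each such model acts on the gas-phase geometries as they are; a barrier is counted from the reactant at its lowest located minimum; every barrier here is an electronic energy at B3LYP-D3(BJ)/def2-SVP. This step's barrier is 44.2 kcal/mol in the gas phase and 43.3 kcal/mol in a conductor-like polarizable continuum model of toluene; that makes a shift of -0.9 kcal/mol. Looking at all 151 counted steps of this class, the same change of medium shifts the barrier by -1.1 kcal/mol in the median, and by -1.9 kcal/mol to -0.6 kcal/mol in eight of ten; this step is one of the counted; it lies within that span. With a further step of the class in view, the estimate of the barrier in the conductor-like model of toluene is the value in the gas phase less 1.1 kcal/mol; that estimate has a margin of 0.8 kcal/mol, the span's greatest distance from the median; the margin speaks of the shift alone and leaves open whether the continuum model is right; more than half of the median shift is margin here (0.8 kcal/mol of 1.1 kcal/mol): the direction carries to a further step, the size much less so. This step's barrier by the rule is 44.2 kcal/mol less 1.1 kcal/mol, which is 43.1 kcal/mol; the calculation in the conductor-like model of toluene gives 43.3 kcal/mol; the two lie 0.2 kcal/mol apart, inside the margin; the barrier in the gas phase, left as it is, lies 0.9 kcal/mol from the value computed in the conductor-like model of toluene.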